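A: Start from the drawing, `C[NH:1][NH:7][CH:6](N)N`. N1 carries a methyl group and the hydrogen H1. Its neighbour N7 carries one hydrogen of its own and is bonded to C6. C6 holds two amino groups and the hydrogen H6.

B: And the products?

A: `C/[N:1]=[NH+:7]\[C-:6](N)N` and `[H][H]`. The two hydrogens leave as one molecule. N1-H1 breaks, C6-H6 breaks, and H6-H1 forms. In the fragment that remains, N1 is drawn with a double bond to N7, N7 has a positive formal charge and C6 a negative one.

B: So the atoms that take part are N1, H1, H6, C6 and N7. Count them round.

A: Five, and they close a ring at the transition state: N1 to H1, H1 to H6, H6 to C6, C6 to N7, N7 back to N1.

B: Then my questions. How long are the three changing bonds near the start of the stretch in which they change, and how long near its end? Where in that stretch is the transition state? How high is the barrier? Does the path have one stage or several?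

A: Two conventions before any number. For the energies, barriers are counted from the minimum at the reactant end of the path; unless something else is named they are given in electronic energy, in the gas phase, at B3LYP-D3(BJ)/def2-SVP. For the bonding, charges are IAO charges and bond orders are Wiberg bond orders in the IAO basis.

B: Fine. Take the reactant end, and look at the gap between the two hydrogens beside the two bonds that hold them.

A: The calculation gives a point there: 4% into the stretch of the path in which the bonds change, the electronic energy at B3LYP-D3(BJ)/def2-SVP in the gas phase stands at 21.7 kcal/mol above the minimum at the reactant end of the path; H6-H1 is 1.69 Å long (bond order 0.04), C6-H6 is 1.35 Å long (0.79), N1-H1 is 1.03 Å long (0.87).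

B: Next the top. Where is it?

A: According to the calculation, the transition state lies at 52% of the stretch of the path in which the bonds change. Also, judged by how far the bond changes have come, the transition state is late.

B: At that place, how does the new bond between the hydrogens stand against the bond that N1 gives up?

A: The calculation finds that at the transition state, H6-H1 and N1-H1 are about equally far along.

B: And the number of stages?

A: Here the path has a single stage.

B: Now the height.

A: For the path itself the calculation gives a barrier of 57.0 kcal/mol in electronic energy above the minimum at the reactant end of the path at B3LYP-D3(BJ)/def2-SVP in the gas phase. On the same geometries, the second method gives a barrier of 65.7 kcal/mol in electronic energy above the minimum at the reactant end of the path at ωB97M-V/def2-TZVP//B3LYP-D3(BJ)/def2-SVP in the gas phase.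

B: That leaves the product end. What I want to see there is the length between H1 and H6, and the distance of each hydrogen from its former partner.

A: The calculation has a point close to the end of the stretch: 97% into the stretch of the path in which the bonds change, the electronic energy at B3LYP-D3(BJ)/def2-SVP in the gas phase stands at 51.4 kcal/mol above the minimum at the reactant end of the path; H6-H1 is 0.79 Å long (bond order 0.89), C6-H6 is 2.61 Å long (0.03), N1-H1 is 1.91 Å long (0.10).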